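Where do the frontier orbitals lie in the step `N#Cc1cccc([C:2]#[CH:5])c1.C[BH:7]C>>C[B:7](C)[C:2](c1cccc(C#N)c1)=[CH2:5]`? Partner A is `[CH:5]#[C:2]c1cccc(C#N)c1`, which bears C2 and C5, and partner B is `C[BH:7]C`, which bears B7 and H7. For partner A the calculation places the HOMO of partner A at -7.1 eV at B3LYP-D3(BJ)/def2-SVP and the LUMO of partner A at -1.9 eV at B3LYP-D3(BJ)/def2-SVP. Partner B has the HOMO of partner B at -8.3 eV at B3LYP-D3(BJ)/def2-SVP and the LUMO of partner B at -0.7 eV at B3LYP-D3(BJ)/def2-SVP. Can these levels say which way electrons run between the two molecules? The gaps are what has to be compared. The gap from the HOMO of partner A to the LUMO of partner B at B3LYP-D3(BJ)/def2-SVP, 6.4 eV, and the gap from the HOMO of partner B to the LUMO of partner A at B3LYP-D3(BJ)/def2-SVP, 6.4 eV, are about the same. Which partner gives up charge is a question to carry along to the saddle point.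

As drawn, from left to right, this step is a hydroboration of an alkyne by a free monomeric borane, boron and hydrogen adding to one side over four centres. What must happen in the drawing? Two new bonds form, C2-B7 and C5-H7, and B7-H7 breaks. C2-C5 drops to a double bond. C2 bears the benzene ring with its cyano group, C5 bears a hydrogen of its own, and B7 bears two methyl groups. Three things need checking: how long these bonds are at the transition state, how far each has come, and what the climb costs.

The optimised saddle point, with a single imaginary frequency of 371i cm-1, has C2-B7 at 1.81 Å and C5-H7 at 1.76 Å and B7-H7 at 1.26 Å at the transition state. Are those lengths close to either end? The breaking bond starts from a B7-H7 distance of 1.22 Å at the reactant end of the path, and the new bonds finish at a C2-B7 distance of 1.58 Å at the product end of the path and a C5-H7 distance of 1.09 Å. How far has each bond come? By bond order is meant the Wiberg bond order in the IAO basis, by charge the IAO charge, at B3LYP-D3(BJ)/def2-SVP. C2-B7 stands at 47% of its change in bond order at the transition state, while C5-H7 stands at 16% of its change in bond order. B7-H7 stands at 26% of its change in bond order. At the transition state, C2-B7 is further along than C5-H7, and at the transition state, B7-H7 is less advanced than C2-B7. The three forming and breaking bonds have made 30% of their change in bond order on average at the transition state, and the saddle point is early. Along the path the bonds change in one stage.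

Now the question of charge left open above: which partner gives electrons? Partner A has given up 0.17 e of charge at the transition state, and partner B has taken up 0.17 e of charge at the transition state. On the boron atom, B7 carries 0.21 e on B7 at the reactant end of the path and 0.05 e on B7 at the transition state.

Only now the energies. Unless something else is named, an energy here is an electronic energy at M06-2X/def2-TZVP on geometries from B3LYP-D3(BJ)/def2-SVP in the gas phase and a barrier is counted from the complex of the two partners. What does it cost to bend each partner into the shape of the saddle point? The electronic distortion energy of partner B at B3LYP-D3(BJ)/def2-SVP in the gas phase, 18.0 kcal/mol, is larger than that of partner A, 6.3 kcal/mol. How high is the climb from the complex? The calculation arrives at a barrier that comes to 8.9 kcal/mol in electronic energy above the complex of the two partners at M06-2X/def2-TZVP//B3LYP-D3(BJ)/def2-SVP in the gas phase. And where does the step end? The calculation closes the path with a reaction energy of -42.8 kcal/mol in electronic energy between the minima at the two ends of the path at M06-2X/def2-TZVP//B3LYP-D3(BJ)/def2-SVP in the gas phase.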